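Which bonds change in `CC(C)(C)Oc1ccc(-[c:3]2[n:7][s:4][c:5](=O)[o:9]2)s1>>CC(C)(C)Oc1ccc([C:3]#[N+:7][S-:4])s1.O=[C:5]=[O:9]`, and what barrier does the calculation give for this step?

Two bonds have to be broken, C3-O9 and S4-C5, and no link between separate atoms has to be made; C3-N7 and C5-O9 stay in place and gain bond order. As drawn, from left to right, this step is a loss of carbon dioxide from a 1,3,4-oxathiazol-2-one to a nitrile sulfide.

The reactant is a single neutral molecule with two rings joined by one carbon-carbon bond. One ring is the five-membered heterocycle, whose atoms run C3, N7, S4, C5, O9 and back to C3. C3 is bonded to N7 and O9 and carries the second ring as its substituent. N7 is bonded to C3 and S4 and bears no substituent. S4 links N7 to C5. C5 is the carbonyl carbon: it holds S4, O9 and an exocyclic oxygen, the last by a double bond. O9 bridges C5 and C3. The second ring is a thiophene, attached to C3 through a carbon next to the thiophene sulfur, which is a different atom from S4. The carbon on the other side of that sulfur bears a tert-butoxy group, so both positions flanking the sulfur are substituted. The thiophene and the tert-butoxy group come through unchanged as drawn.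

Breaking C3-O9 and S4-C5 opens the five-membered ring and splits the molecule in two. New in the larger product is an open chain from C3 through N7 to S4: C3-N7 is a triple bond, N7 bears a formal positive charge, and S4, now terminal, bears a formal negative charge. The smaller product is carbon dioxide, in which C5 holds O9 and the carbonyl oxygen by two double bonds.

Both barriers are electronic energies in the gas phase, counted from the reactant at its lowest located minimum, on geometries from B3LYP-D3(BJ)/def2-SVP. The barrier of this step: 33.2 kcal/mol at B3LYP/def2-SVP; 33.2 kcal/mol at B3LYP-D3(BJ)/def2-SVP; the move, 0.0 kcal/mol. Its class, 170 steps computed alike, has a median of -0.2 kcal/mol for that change, with eight of ten from -0.4 kcal/mol to -0.1 kcal/mol: this step lies over the upper end of that span. Between B3LYP/def2-SVP and B3LYP-D3(BJ)/def2-SVP the class's median move is small, -0.2 kcal/mol: on a next step of this class computed alike it is the allowance that counts: 0.2 kcal/mol around the barrier at B3LYP/def2-SVP with the median added, as in eight of ten or more of these steps. For this step the sum is 33.0 kcal/mol and the barrier at B3LYP-D3(BJ)/def2-SVP 33.2 kcal/mol: 0.2 kcal/mol apart, within the allowance; the allowance is the longer of the span's two sides, so a step beyond the span's nearer end can still lie within the allowance; with nothing added the two barriers lie 0.0 kcal/mol apart; this step is itself among the 170 steps counted. This step's barrier is better taken from ωB97M-V/def2-TZVP, which on the same geometries gives 40.6 kcal/mol.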